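Two bonds have to be made in `C1CC1[C:5]#[N+:9][O-:3].CCOC(=O)[C:4]#[CH:7]>>CCOC(=O)[c:4]1[c:5](C2CC2)[n:9][o:3][cH:7]1`: C5-C4 and O3-C7. The drawing marks no bond as broken outright. C5 carries the cyclopropyl ring and is joined to N9, which is joined to O3. C4 carries the ester group, and C7 carries a hydrogen. C5-N9 and C4-C7 are drawn as triple bonds on the left; on the right both stand in a ring of five atoms, which also holds N9-O3.

The step drawn here, read from left to right, is a 1,3-dipolar cycloaddition of a nitrile oxide to an alkyne.

What has to be known to trust a barrier for this step? Which level it belongs to, to begin with. The saddle point and the minima on both sides were optimised at B3LYP-D3(BJ)/def2-SVP, and every other level here is a single point on those geometries. At the saddle point the reacting atoms form a ring of five atoms. One convention before any number: unless something else is named, barriers are counted from the separated molecules and given in electronic energy, in the gas phase, at B3LYP-D3(BJ)/def2-SVP.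

How high is the saddle point at the geometry's own level? The calculation arrives at a barrier that comes to 5.3 kcal/mol in electronic energy above the separated molecules at B3LYP-D3(BJ)/def2-SVP in the gas phase. Does that figure belong to the step, or to the level that produced it? Three single points can be put to the question, on the same geometries. The first returns a barrier that comes to 8.5 kcal/mol in electronic energy above the separated molecules at M06-2X/6-31G(d)//B3LYP-D3(BJ)/def2-SVP in the gas phase. The second yields a barrier that comes to 8.8 kcal/mol in electronic energy above the separated molecules at ωB97X-D/def2-SVP//B3LYP-D3(BJ)/def2-SVP in the gas phase. The third brings a barrier that comes to 11.6 kcal/mol in electronic energy above the separated molecules at ωB97X-D/def2-TZVP//B3LYP-D3(BJ)/def2-SVP in the gas phase.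

What about the two ends of the step, the separated reactants and the product? The geometry's own level assigns a reaction energy of -89.4 kcal/mol in electronic energy between the separate, relaxed molecules of the two sides at B3LYP-D3(BJ)/def2-SVP in the gas phase. From the first single point comes a reaction energy of -96.0 kcal/mol in electronic energy between the separate, relaxed molecules of the two sides at M06-2X/6-31G(d)//B3LYP-D3(BJ)/def2-SVP in the gas phase. The second supplies a reaction energy of -95.1 kcal/mol in electronic energy between the separate, relaxed molecules of the two sides at ωB97X-D/def2-SVP//B3LYP-D3(BJ)/def2-SVP in the gas phase. The third brings a reaction energy of -88.2 kcal/mol in electronic energy between the separate, relaxed molecules of the two sides at ωB97X-D/def2-TZVP//B3LYP-D3(BJ)/def2-SVP in the gas phase.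

A sceptic still wants each barrier set against the one from the geometry's own level. How great is each shift, and in which direction? For the first single point, from B3LYP-D3(BJ)/def2-SVP to M06-2X/6-31G(d)//B3LYP-D3(BJ)/def2-SVP the barrier, counted from the separated molecules, rises by 3.2 kcal/mol; both barriers are in electronic energy in the gas phase. For the second, from B3LYP-D3(BJ)/def2-SVP to ωB97X-D/def2-SVP//B3LYP-D3(BJ)/def2-SVP the barrier, counted from the separated molecules, rises by 3.5 kcal/mol; both barriers are in electronic energy in the gas phase. For the third, from B3LYP-D3(BJ)/def2-SVP to ωB97X-D/def2-TZVP//B3LYP-D3(BJ)/def2-SVP the barrier, counted from the separated molecules, rises by 6.3 kcal/mol; both barriers are in electronic energy in the gas phase.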